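Start with what stays put. Every bond present at the start is present at the end, and the sugar ring, the fused pair of nitrogen-bearing rings and the benzene ring all keep their atoms. Here is the molecule: `[C@@H]1([C@@H](O)[C@@H](n2c[n:3][c:5]3[c:7]([n:8]cnc23)-[c:4]2[c:2]([CH3:6])ccc[cH:9]2)O[C@@H]1CO)O`. Both geometries and energies come from a neural network potential, OrbMol v2. What, then, moves? The benzene ring swings against the fused pair about the single bond C4-C7, which joins a carbon of the benzene ring to a carbon of the six-membered ring in that pair. The step is a biaryl-type turn through the plane. The sugar, with its hydroxyl groups, hangs from a nitrogen of the five-membered ring, well away from this bond, and you can leave it aside. Who stands guard at the bond? Next to the axis, C9 bears a hydrogen, C2 bears a methyl group, N8 is bare and C5 belongs to a fused ring. Keep an eye on H6, a hydrogen of that methyl group, and on N3, which you reach from C5 by one bond within the five-membered ring.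

The drawing leaves a choice open. As the two ring systems come into line, the methyl side of the benzene ring can meet N8 or it can meet C5. Which meeting do we walk through? At the top C2 faces N8 and C9 faces C5. A second flat form, C2 beside C5, was left out. How far must the benzene ring swing? The twist about C4-C7 moves from about 40° at the outset to 0° at the top and to about 40° at the finish. At the top the dihedral angle C2-C4-C7-C5 comes to 180°. Which atoms come face to face on the way? At the top, where C2 meets N8, H6···N8 is down to 2.53 Å. On the other edge of the molecule, look at the hydrogen on C9. Where C9 passes C5, the nearest approach is H9···N3 at 2.13 Å. Does the bond between the rings respond? C4-C7 is 1.49 Å at the top, against 1.48 Å at the outset and 1.48 Å at the finish. And the angle at C4 on the methyl side? At the top the angle C2-C4-C7 comes to 123°; it is 122° at the outset and 122° at the finish. The potential stands in for ωB97M-V/def2-TZVPD. What does the passage cost you? The zero is the starting minimum, with gas-phase electronic energy. You pay a 2.1 kcal/mol barrier on the way to the top. The path started from one initial conformer. And where do you end up? The end lies at 0.0 kcal/mol against the start, which counts as level.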